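What do the drawn structures alone tell? In `CC1C[O:9][C-:2]=[O+:4]1` the carbon C2 sits in a five-membered ring between two oxygens, O9 and O4. It is drawn with a negative formal charge, and O4 with a positive one. C2 carries no hydrogen at all. O4 is bonded to the ring carbon that bears the methyl group, and O9 to a methylene carbon. The partner is `[H][H]`, two hydrogen atoms joined by one bond.

What has to change to reach `CC1C[O:9][CH2:2][O:4]1`? There C2 holds both hydrogens. So C2-Ha forms, C2-Hb forms, and Ha-Hb breaks, all in the same step. C2-O4, drawn double in the reactant, drops to a single bond. At the saddle point the reacting atoms C2, Ha and Hb form a ring of three atoms.

How high is the climb, and how firmly does its value stand once the level is exchanged? A convention is needed before any energy can be read: barriers are counted from the separated molecules; unless something else is named they are given in electronic energy, in the gas phase, at B3LYP-D3(BJ)/def2-SVP. At the geometry's own level the calculation gives a 28.5 kcal/mol barrier in electronic energy above the separated molecules at B3LYP-D3(BJ)/def2-SVP in the gas phase.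

What remains if the dispersion term is left away, on the same geometries? The calculation then gives a 30.2 kcal/mol barrier in electronic energy above the separated molecules at B3LYP/def2-SVP//B3LYP-D3(BJ)/def2-SVP in the gas phase. Put as a difference, at B3LYP-D3(BJ)/def2-SVP, in electronic energy, the D3(BJ) dispersion term lowers the barrier, counted from the separated molecules, by 1.7 kcal/mol.

What does the third level say of the same structures? There the calculation gives a 36.1 kcal/mol barrier in electronic energy above the separated molecules at ωB97M-V/def2-TZVP//B3LYP-D3(BJ)/def2-SVP in the gas phase. Against the geometry's own level, in electronic energy in the gas phase, the change from B3LYP-D3(BJ)/def2-SVP to ωB97M-V/def2-TZVP//B3LYP-D3(BJ)/def2-SVP raises the barrier, counted from the separated molecules, by 7.6 kcal/mol.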